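`O=C1CC[N+:5](=[CH2:8])[N-:9]1.CO[CH:4]=[CH2:2]>>CO[C@H:4]1[CH2:8][N:5]2CCC(=O)[N:9]2[CH2:2]1`

`O=C1CC[N+:5](=[CH2:8])[N-:9]1.C1CC1[CH:4]=[CH2:2]>>O=C1CC[N:5]2[CH2:8][C@H:4](C3CC3)[CH2:2][N:9]12`

Each of the two reactions drawn here, read from left to right, is a 1,3-dipolar cycloaddition of an azomethine imine to an alkene.

Both reactions start from the same azomethine imine, `[CH2:8]=[N+:5]1CCC(=O)[N-:9]1`. It is a five-membered ring of three carbons and two neighbouring nitrogens, N5 and N9. N9 carries the formal minus charge and is bonded to the ring carbonyl. N5 carries the formal plus charge and holds a methylene end, C8, by a double bond outside the ring. The other partner in each case is a terminal alkene with its double bond between C4 and C2, and C2 is a plain methylene end.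

The bond changes are the same in both reactions. C8-C4 forms and N9-C2 forms, and no bond breaks outright. C8-N5 drops to a single bond, and so does C4-C2.

The one change sits on the alkene: C4 carries a methoxy group through its oxygen in the methoxy member, and a cyclopropyl ring through one ring carbon in the cyclopropyl member. That group stands directly on a reacting atom, at one end of the new C8-C4 bond.

In each product, N5, C8, C4, C2 and N9 close a new five-membered ring that shares both nitrogens with the old ring, and the formal charges are gone. C4 is a stereocentre in both products, the methoxy member's `CO[C@H]1CN2CCC(=O)N2C1` and the cyclopropyl member's `O=C1CCN2C[C@H](C3CC3)CN12`.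

A gap is called only where it is larger than 1.0 kcal/mol; the zero of both barriers is the separated molecules; all barriers here are electronic energies from one level, B3LYP-D3(BJ)/def2-SVP; the energies in both media rest on the geometries optimised in the gas phase.

The methoxy member comes to a barrier of 11.0 kcal/mol in the gas phase, the cyclopropyl member to one of 7.7 kcal/mol: the two lie 3.3 kcal/mol apart, and the cyclopropyl member has the lower barrier.

In a conductor-like polarizable continuum model of acetonitrile, the methoxy member has a barrier of 16.6 kcal/mol and the cyclopropyl member one of 12.3 kcal/mol; between the two lies a gap of 4.3 kcal/mol, the cyclopropyl member being the lower.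

With the change of medium the methoxy member's barrier moves by +5.6 kcal/mol and the cyclopropyl member's by +4.6 kcal/mol: the gap (the cyclopropyl member's barrier less the methoxy member's) goes from -3.3 kcal/mol to -4.3 kcal/mol and so moves by 1.0 kcal/mol.

Over 66 counted pairs, made of 96 reactions of this class, barriers move by 4.0 kcal/mol in the median, gaps by 0.7 kcal/mol, each taken without its sign; in eight of ten pairs the gap moves by 1.5 kcal/mol at most; of the 42 pairs whose gap is called in the gas phase, the order in the conductor-like model of acetonitrile is the same in 37, the reverse in none and too close to call in 5; the count takes in this pair too.

With a further pair of the class in view, the estimate of the gap in the conductor-like model of acetonitrile is the gap in the gas phase, to within 1.5 kcal/mol in eight cases of ten; a barrier by itself moves by 4.0 kcal/mol in the median, at least twice as far as a gap (0.7 kcal/mol); how true the continuum model is lies outside these numbers.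

This pair's own move of the gap, 1.0 kcal/mol, lies within the 1.5 kcal/mol that covers eight cases of ten; and the order stands: the lower barrier is the cyclopropyl member's in the gas phase and in the conductor-like model of acetonitrile.

How often such an estimate holds was counted on some computed cases of the class; for further cases it may hold less often.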